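Start with the groups on and next to the reacting atoms, in the reaction as drawn: `COC(=O)[C:6]1=[CH:4][C@@H:9]2[C@@H](c3ncco3)C[C@H:3]1[O:7][C:1]2=O>>COC(=O)[C:6]1=[CH:3]C[C@H](c2ncco2)[CH:9]=[CH:4]1.O=[C:1]=[O:7]`. As drawn, from left to right, this step is a retro-Diels-Alder loss of carbon dioxide from the bicyclic adduct of a 2-pyrone and an alkene. The reactant, `COC(=O)[C:6]1=[CH:4][C@H:9]2[C:1](=O)[O:7][C@@H:3]1C[C@@H]2c1ncco1`, is a bridged lactone. C6 carries the methyl ester and is double-bonded to C4, which holds one hydrogen. C4 is bonded to C9, a bridgehead carbon that also holds one hydrogen. Beside C4, the neighbours of C9 are the lactone carbonyl carbon C1 and a ring carbon bearing the oxazole, which is attached through the carbon between its nitrogen and oxygen. C1 carries a doubly bonded oxygen and has a single bond to the lactone oxygen O7. The other bridgehead, C3, is bonded to C6, to O7 and to a methylene group, and that methylene is bonded to the oxazole-bearing carbon.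

Two molecules stand on the product side. One is `COC(=O)[C:6]1=[CH:3]C[C@H](c2ncco2)[CH:9]=[CH:4]1`, a six-membered carbon ring with two double bonds; the other is carbon dioxide, `O=[C:1]=[O:7]`. Two bonds break, C9-C1 and C3-O7, and the drawing shows no link between two atoms that were apart in the reactant. O7-C1 rises to a double bond, beside the carbonyl that C1 has in the reactant. In the ring, C9-C4 rises to a double bond, C6-C3 rises to a double bond, and C4-C6 drops to a single bond. The ester now stands on C6, an inner carbon of the diene, and the oxazole-bearing carbon stands next to C9, an end carbon of it.

Reaction energies are differences between the separate, relaxed molecules of the two sides; the energies are electronic, in the gas phase; one set of geometries, optimised at B3LYP-D3(BJ)/def2-SVP, serves both levels. From B3LYP/def2-SVP to B3LYP-D3(BJ)/def2-SVP this step's reaction energy goes from -8.5 kcal/mol to -2.1 kcal/mol: a shift of +6.4 kcal/mol. Within the class, over 384 counted steps, the shift has its median at +6.2 kcal/mol; +5.5 kcal/mol to +7.2 kcal/mol holds eight of ten; this step is among those counted and lies inside that span. Given a further step of the class, add 6.2 kcal/mol to its reaction energy at B3LYP/def2-SVP to estimate the one at B3LYP-D3(BJ)/def2-SVP, with a margin of 1.0 kcal/mol, that span's farthest reach from its median; what the margin covers is the shift's spread among the counted steps, not the error of either level. For this step the rule yields -8.5 kcal/mol plus 6.2 kcal/mol, that is -2.3 kcal/mol; the value computed at B3LYP-D3(BJ)/def2-SVP is -2.1 kcal/mol; the difference, 0.2 kcal/mol, is inside the margin.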